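`F[C:2]([CH:1]=[CH2:4])=[CH2:6].C/[N:8]=[CH:3]/c1ccncc1`

The single change is the halogen on C2: `F[C:2]([CH:1]=[CH2:4])=[CH2:6]` carries fluorine where `Br[C:2]([CH:1]=[CH2:4])=[CH2:6]` carries bromine. Each diene meets the same imine, `C/[N:8]=[CH:3]/c1ccncc1`, and the fluoro member runs as `F[C:2]([CH:1]=[CH2:4])=[CH2:6].C/[N:8]=[CH:3]/c1ccncc1>>C[N:8]1[CH2:6][C:2](F)=[CH:1][CH2:4][C@H:3]1c1ccncc1`. The bromo member keeps every label and differs only in the halogen.

Two bonds form in this one reaction: C4-C3 joins one diene end to the imine carbon, and C6-N8 joins the other diene end to the imine nitrogen, closing a six-membered ring. Along the way C4-C1, C2-C6 and C3-N8 each drop to a single bond, and C1-C2 rises to a double bond. C2 itself forms neither new bond. The halogen therefore sits on an atom next to C6, one of the atoms that gains a bond, while C4 stands at the opposite end of the diene.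

Does exchanging one halogen for the other reach the barrier, and by how much? Which of the two new bonds responds, the one beside the halogen or the one at the opposite end? What happens to the charge on C6?

For the energies that enter here, here the level is ωB97M-V/def2-TZVP//B3LYP-D3(BJ)/def2-SVP in the gas phase, energies are told in electronic energy and a barrier is measured from the separated molecules, save where something else is named. The members are compared by their endo transition states, and the exo ones are left out. In the calculation, going from the bromo member to the fluoro member raises the barrier in electronic energy above the separated molecules at ωB97M-V/def2-TZVP//B3LYP-D3(BJ)/def2-SVP in the gas phase by 3.1 kcal/mol, from 25.2 kcal/mol to 28.3 kcal/mol. Beside this, the barrier in electronic energy above the separated molecules at B3LYP-D3(BJ)/def2-SVP in the gas phase for the fluoro member, 21.7 kcal/mol, is higher than that for the bromo member, 18.3 kcal/mol.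

Now the transition states of the two members. For these, the bond orders are of Wiberg's kind, in the IAO basis and the charges are IAO charges, at B3LYP-D3(BJ)/def2-SVP. The halogen stands beside C6. The next bond to ask about is C6-N8, and with it the imine carbon at the other new bond: the two members are about the same in the share of its change in bond order that C6-N8 has made and the charge on C3, all at the transition state.

Then comes the bond at the opposite end of the diene. For C4-C3, the share of its change in bond order that C4-C3 has made at the transition state of the bromo member, 27%, is smaller than that at the transition state of the fluoro member, 35%. Within the bromo member, at the transition state of the bromo member, C6-N8 is further along than C4-C3.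

What charges do the other reacting atoms carry? The bromo member has -0.31 e on C4 at the transition state of the bromo member and -0.22 e on N8. The fluoro member has -0.29 e on C4 at the transition state of the fluoro member and -0.24 e on N8.

The step ends in `C[N:8]1[CH2:6][C:2](F)=[CH:1][CH2:4][C@H:3]1c1ccncc1` for the fluoro member and `C[N:8]1[CH2:6][C:2](Br)=[CH:1][CH2:4][C@@H:3]1c1ccncc1` for the bromo member, each with its halogen still on C2. For these two ends of the path, the reaction energy in electronic energy between the separate, relaxed molecules of the two sides at ωB97M-V/def2-TZVP//B3LYP-D3(BJ)/def2-SVP in the gas phase for the bromo member, -33.8 kcal/mol, is lower than that for the fluoro member, -32.0 kcal/mol.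

Back to the atom beside the halogen: the charge on C6 at the transition state of the fluoro member, -0.23 e, is more negative than that at the transition state of the bromo member, -0.18 e. Does the charge on C6 at the transition state go along with the barrier here?

In this pair the lower barrier in electronic energy above the separated molecules at ωB97M-V/def2-TZVP//B3LYP-D3(BJ)/def2-SVP in the gas phase goes with the less negative charge on C6 at the transition state.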